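`O=C1CC[N+:9](=[CH2:6])[N-:4]1.C[CH:7]=[CH2:3]>>C[C@@H:7]1[N:4]2C(=O)CC[N:9]2[CH2:6][CH2:3]1`

`O=C1CC[N+:9](=[CH2:6])[N-:4]1.C1CC1[CH:7]=[CH2:3]>>O=C1CC[N:9]2[CH2:6][CH2:3][C@H:7](C3CC3)[N:4]12`

Taken from left to right as drawn, each of the two reactions is a 1,3-dipolar cycloaddition of an azomethine imine to an alkene.

The single change between the two structures: a methyl group in the methyl member, a cyclopropyl group in the cyclopropyl member. That group stands on C7 on both sides, right on an atom whose bonds change: on the left on a carbon of the alkene double bond, on the right on a ring carbon.

Each left-hand side holds two molecules. One is the azomethine imine, a five-membered ring with a carbonyl group in it, common to both members. In it, N9 carries the positive charge and a double bond to the methylene carbon C6, and N4 carries the negative charge. The other is the alkene, with C3 as its terminal methylene and C7 as the substituted carbon.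

Each right-hand side holds one neutral bicyclic molecule: two five-membered rings sharing a nitrogen-nitrogen bond. Two bonds form, C6-C3 and N4-C7. C6-N9 drops to a single bond, and C3-C7 drops to a single bond. The formal charges on N4 and N9 are gone, and the new ring runs through N4, N9, C6, C3 and C7.

The level B3LYP-D3(BJ)/def2-SVP and the gas phase are common to the four reaction energies; right-hand side less left-hand side, taken between the separate, relaxed molecules of the two sides: that is either member's reaction energy; a difference of 1.0 kcal/mol or less is too close to call; above that, the lower reaction energy is the more negative or less positive one; the four numbers rest on the structures optimised at B3LYP-D3(BJ)/def2-SVP, on which the harmonic frequencies are computed at the same level; a molecule's zero-point-corrected energy takes in, beside the electronic energy, the energy that its harmonic vibrations keep at absolute zero.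

For the reaction energy in electronic energy the calculation returns -44.6 kcal/mol for the methyl member and -45.5 kcal/mol for the cyclopropyl member, 0.9 kcal/mol from each other: no lower member is named.

In the zero-point-corrected energy, -39.3 kcal/mol is computed as the reaction energy of the methyl member, -40.5 kcal/mol as that of the cyclopropyl member; the cyclopropyl member's reaction energy is the lower of the two, by 1.2 kcal/mol.

Subtracting the methyl member's reaction energy from the cyclopropyl member's gives the energy of a formal exchange: the cyclopropyl member's reaction forwards, the methyl member's backwards.

As the kind of energy changes, the methyl member's reaction energy shifts by +5.3 kcal/mol, the cyclopropyl member's by +5.0 kcal/mol; with its sign, the difference is -0.9 kcal/mol before and -1.2 kcal/mol after the change, 0.3 kcal/mol apart.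

For this class the count runs over 288 pairs, which draw on 303 reactions: this change of the kind of energy shifts a reaction energy by 4.9 kcal/mol and the difference within a pair by 0.2 kcal/mol, median sizes; in eight pairs out of ten the difference changes by at most 0.5 kcal/mol; 200 pairs can be ranked in electronic energy, and in the zero-point-corrected energy the ranking is unchanged in 184, reversed in none and lost, as too close, in 16; the pairs counted for the class include this pair.

For a pair of the class that was not counted, no correction is applied: the difference in electronic energy is taken over in the zero-point-corrected energy, and eight times out of ten that misses by 0.5 kcal/mol or less; the ranking is kept in 184 of 200 ranked pairs; one reaction energy alone shifts by 4.9 kcal/mol in the median, at least double the 0.2 kcal/mol of a difference; the 0.5 kcal/mol reflects how the differences scatter, not how accurate the harmonic treatment is.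

In this pair the difference changes by 0.3 kcal/mol, within the rule's 0.5 kcal/mol; no ranking can be given in electronic energy; in the zero-point-corrected energy the cyclopropyl member is the lower.

How often such an estimate holds was counted on some computed cases of the class; for further cases it may hold less often.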